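`Cl[C:8](CCC/[CH:9]=[CH:2]/[CH:1]=[CH2:5])=[CH2:4]`

Take nothing on trust, the drawing included, and read it atom by atom. At the reactant end of the path the molecule is one open chain. C5 is a terminal methylene carbon, double-bonded to C1. C1 is singly bonded to C2, and C2 is double-bonded to C9, which gives four carbons in a row with two double bonds. From C9 a tether of three methylene groups runs to C8, which carries the chlorine and is double-bonded to the methylene carbon C4. The reaction as drawn is `Cl[C:8](CCC/[CH:9]=[CH:2]/[CH:1]=[CH2:5])=[CH2:4]>>Cl[C@@:8]12CCC[C@H:9]1[CH:2]=[CH:1][CH2:5][CH2:4]2`. The step drawn here, read from left to right, is an intramolecular Diels-Alder reaction.

The drawing alone says what has to change. Two bonds form, C5-C4 and C9-C8. C1-C2 rises to a double bond. C5-C1, C2-C9 and C4-C8 each drop to a single bond. The product is bicyclic, a six-membered ring fused to a five-membered ring. The chlorine stays on C8, which is now shared by both rings, and C9, the other shared carbon, keeps its hydrogen.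

A sceptic pins down the terms of every number: unless something else is named, an energy here is an electronic energy at B3LYP-D3(BJ)/def2-SVP in the gas phase and a barrier is counted from the minimum at the reactant end of the path. For the bonds, charges are IAO charges and bond orders are Wiberg bond orders in the IAO basis.

How far apart do C5 and C4 stand, and C9 and C8, at the start of the stretch, and at what energy? At 3% of the stretch of the path in which the bonds change, the electronic energy at B3LYP-D3(BJ)/def2-SVP in the gas phase is 9.4 kcal/mol above the minimum at the reactant end of the path, with C5-C4 at 2.69 Å (bond order 0.07), C9-C8 at 2.67 Å (0.05).

Where does the transition state lie for the forming of C5-C4 and C9-C8? The transition state comes at 45% of the stretch of the path in which the bonds change.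

And how high is the transition state that forms C5-C4 and C9-C8? The calculation gives a barrier of 20.4 kcal/mol at B3LYP-D3(BJ)/def2-SVP in the gas phase, in electronic energy, above the minimum at the reactant end of the path. Beside it stands a barrier of 24.8 kcal/mol at ωB97M-V/def2-TZVP//B3LYP-D3(BJ)/def2-SVP in the gas phase, in electronic energy, above the minimum at the reactant end of the path.

How far have the forming bonds C5-C4 and C9-C8 come at that transition state? At the transition state the two forming bonds stand, on average, at 37% of their change in bond order; under 40% counts as early and over 60% as late, so it is early; the per cent of the stretch measures something else, the place on the way.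

A percentage is an abstraction, so ask for the atoms themselves: how long are C5-C4 and C9-C8 at the transition state, and what are their bond orders? At 45% of the stretch of the path in which the bonds change, the electronic energy at B3LYP-D3(BJ)/def2-SVP in the gas phase is 20.4 kcal/mol above the minimum at the reactant end of the path, with C5-C4 at 2.19 Å (bond order 0.41), C9-C8 at 2.29 Å (0.31). At 45% of that stretch the path is not yet at its end: the energy there lies 56.5 kcal/mol above the minimum at the product end of the path. For the step as drawn, the calculation finds a -36.1 kcal/mol reaction energy at B3LYP-D3(BJ)/def2-SVP in the gas phase, in electronic energy, between the minima at the two ends of the path.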